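`Cc1ccc(C(=O)Nc2cn3ncnc3c([O:7][C@@H:4]3[CH2:1][C@H:10]([CH3:9])[N:2]([C:6](CC(C(F)(F)F)C(F)(F)F)=[O:3])[CH2:5][CH2:8]3)c2C)cn1`

The bonds stay the same on both sides of this step, and the configuration at C4 and at C10 stays with them. Here is the molecule: `Cc1ccc(C(=O)Nc2cn3ncnc3c([O:7][C@@H:4]3[CH2:1][C@H:10]([CH3:9])[N:2]([C:6](CC(C(F)(F)F)C(F)(F)F)=[O:3])[CH2:5][CH2:8]3)c2C)cn1`. At the far end a methylpyridine carboxamide sits with its nitrogen on a fused triazolopyridine, which also carries a methyl group, and that bicycle reaches the piperidine through the ether oxygen O7 on C4.

No bond forms or breaks: this is a piperidine ring leaving its chair.

The atoms that fold are C8, C5, N2, C10, C1 and C4, in ring order. C4 holds O7 and with it the whole aromatic arm, and C1 and C8 flank it. C10, next to the ring nitrogen, holds the methyl carbon C9. N2 bears the acyl carbon C6, whose oxygen is O3 and whose chain ends in a pair of trifluoromethyl groups on a shared carbon. The aromatic arm and the acyl chain ride on the ring as it folds.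

The neural network potential OrbMol v2 yielded energies and structures.

The drawing leaves several things open. Which chair does the path begin from, and what shape does the ring reach? Does the ring pucker deepen on the way? Does N2 stay level at the transition state, and does the amide turn about N2-C6 there?

The chair is the one in which C9 on C10 is axial and O7 on C4 is axial. The path starts from this chair, which need not be the lower one. A chair lies at the start and a twist-boat at the end. The total pucker of the ring moves from 0.51 Å through 0.50 Å in the transition state to 0.71 Å. The angle sum at N2 reads 359° at the saddle point, against about 360° in the chair and about 360° in the twist-boat. The tilt about N2-C6, counted from flat, measures about 5° at the saddle point.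

The scale is gas-phase electronic energy, from the starting form, unless said otherwise.

The ring pays a climb of 7.6 kcal/mol in electronic energy to the saddle point, and the thermal correction gives 7.8 kcal/mol as the free energy of activation at 298 K (low modes after Grimme).

A single initial conformer lies behind the barrier.

The end lies 1.7 kcal/mol above the start in electronic energy. The free energy of the step at 298 K comes to 1.8 kcal/mol.

The potential was fitted to ωB97M-V/def2-TZVPD.

From the far side, the twist-boat faces a barrier of 5.9 kcal/mol in electronic energy for the way back.

This is the first leg of a ring inversion; the way on to the other chair was not computed.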